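`C/[CH:8]=[N:5]/[C:2](=O)O`

Start with what sits on the reacting atoms. C8 carries a methyl group and the hydrogen H8, and it is double-bonded to N5. N5 in turn carries C2, a carbon that holds a carbonyl oxygen and a hydroxyl group. The reaction as drawn is `C/[CH:8]=[N:5]/[C:2](=O)O>>C[C:8]#[N:5].O=[CH:2]O`. One molecule goes in and two come out, a nitrile and a small acid. H8 leaves C8 and ends up on C2. So C2-H8 forms, C8-H8 breaks and C2-N5 breaks, while the drawn double bond between C8 and N5 becomes a triple bond. The reacting atoms C8, H8, C2 and N5 make up a ring of four atoms at the transition state.

The forecaster judged a hydrogen shift through such a ring to be awkward for the orbitals. It thought the carboxyl carbon a poor place for a hydrogen to land, and it reasoned that the hydroxyl group on C2 could give no help inside the ring. The forecaster concluded that these points would push the barrier up. The forecaster reasoned that the light hydrogen would move first. It expected C8-H8 to change before C2-N5. It argued that conjugation with the carboxyl group should stiffen C2-N5, and that this bond would let go only once N5 began to take on triple-bond character. The forecaster pictured the transition state as central, roughly midway between the two ends. It expected one stage, with a single saddle and no intermediate on the way.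

To follow the reaction along its path, the level is B3LYP-D3(BJ)/def2-SVP in the gas phase and the energies are given in electronic energy, unless something else is named; a barrier is counted from the minimum at the reactant end of the path. Bond orders are Wiberg bond orders in the IAO basis. For H8 and the C2-N5 bond, 5% into the stretch of the path in which the bonds change, the electronic energy at B3LYP-D3(BJ)/def2-SVP in the gas phase stands at 48.3 kcal/mol above the minimum at the reactant end of the path; C2-H8 is 1.85 Å long (bond order 0.03), C8-H8 is 1.12 Å long (0.87), C2-N5 is 1.54 Å long (0.88).

Where does the transition state lie? The transition state lies at 51% of the stretch of the path in which the bonds change. At the saddle, look again at H8 and at the C2-N5 bond: 51% into the stretch of the path in which the bonds change, the electronic energy at B3LYP-D3(BJ)/def2-SVP in the gas phase stands at 94.4 kcal/mol above the minimum at the reactant end of the path; C2-H8 is 1.36 Å long (bond order 0.44), C8-H8 is 1.46 Å long (0.33), C2-N5 is 1.78 Å long (0.48). At the transition state, C2-H8 is less advanced than C8-H8. As to the place of the saddle, the blind forecast that the transition state would be central holds: the three forming and breaking bonds have made 55% of their change in bond order at the transition state, on average: by that measure (under 40% early, over 60% late) it is central; where it lies on the way, in per cent of the stretch, is another measure.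

Do the bonds change together or one after the other? The blind forecast that the path would run in one stage holds: along the path the bonds change in one stage. On the sequence of the two breaking bonds, the forecast that C8-H8 would change before C2-N5 along the path has the numbers leaning in its favour: at the saddle they put C8-H8 ahead, though not by enough on every measure for a firm call.

How high is the climb? The calculation arrives at a 93.4 kcal/mol barrier in electronic energy above the minimum at the reactant end of the path at ωB97M-V/def2-TZVP//B3LYP-D3(BJ)/def2-SVP in the gas phase. Beside it stands a 94.4 kcal/mol barrier in electronic energy above the minimum at the reactant end of the path at B3LYP-D3(BJ)/def2-SVP in the gas phase. The blind forecast of 58.0 kcal/mol for the barrier in electronic energy above the minimum at the reactant end of the path at B3LYP-D3(BJ)/def2-SVP in the gas phase lies 36.4 kcal/mol under the calculated value.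

The point at 51% of the stretch of the path in which the bonds change is not the path's end: its energy stands 93.1 kcal/mol above the minimum at the product end of the path. The step as a whole carries a 1.3 kcal/mol reaction energy in electronic energy between the minima at the two ends of the path at B3LYP-D3(BJ)/def2-SVP in the gas phase.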